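The bonds to be made and broken carry the atom labels of `CO[B:6](OC)[CH2:4][CH:1]=[CH2:9].FC(F)C[CH:3]=[O:8]>>CO[B:6](OC)[O:8][C@@H:3](CC(F)F)[CH2:9][CH:1]=[CH2:4]`. The step drawn here, read from left to right, is an allylboration of an aldehyde. In this step C9-C3 forms, B6-O8 forms, and C4-B6 breaks. The left side holds two molecules. In the boron partner, B6 carries two methoxy groups and C4, a methylene carbon joined to C1, and C1 is doubly bonded to C9, the methylene end of the allyl chain. The other molecule is an aldehyde: C3 bears a hydrogen, is doubly bonded to O8, and is joined to a methylene group that carries the difluoromethyl group. The right side holds one molecule. There B6 is bound to three oxygen atoms, those of the two methoxy groups and O8. O8-C3 drops to a single bond, and O8 bridges B6 and C3. C3 is a stereocentre, drawn with one configuration; its four substituents are hydrogen, O8, C9 and the methylene group that carries the difluoromethyl group. C9-C1 drops to a single bond and C1-C4 rises to a double bond, and C4 is the methylene end of the terminal alkene, attached through C1 to C9. All energies are electronic energies in the gas phase; a reaction energy is the difference between the separate, relaxed molecules of the two sides; both levels are run on one set of geometries, from B3LYP-D3(BJ)/def2-SVP. This step's reaction energy is -43.6 kcal/mol at B3LYP/def2-SVP and -49.0 kcal/mol at B3LYP-D3(BJ)/def2-SVP: a shift of -5.4 kcal/mol. Among the 98 steps counted for this class, shifts run from -7.0 kcal/mol to -4.7 kcal/mol in eight cases of ten, with a median of -5.9 kcal/mol; this step, one of those counted, lies inside that span. For a further step in this class, its reaction energy at B3LYP/def2-SVP less 5.9 kcal/mol stands for the one at B3LYP-D3(BJ)/def2-SVP, allowing 1.2 kcal/mol, as far as that span reaches from the median; the margin tells how well the one level can stand in for the other in this class, not how accurate either is. Applied to this step, the rule turns -43.6 kcal/mol into -49.5 kcal/mol (less 5.9 kcal/mol); the calculation at B3LYP-D3(BJ)/def2-SVP has -49.0 kcal/mol; the difference, 0.5 kcal/mol, is inside the margin.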